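`CCC(=O)[C:6](=[CH2:1])[CH2:7][N+:5](C)(C)[O-:9]>>CCC(=O)[C:6]([CH2:1][O:9][N:5](C)C)=[CH2:7]`

`CC(=O)N(C)[C:6](=[CH2:1])[CH2:7][N+:5](C)(C)[O-:9]>>CC(=O)N(C)[C:6]([CH2:1][O:9][N:5](C)C)=[CH2:7]`

Read from left to right, both reactions drawn here are of one class: each is a [2,3]-Meisenheimer rearrangement of an allylic amine oxide.

What stays the same in both is the working end of the molecule. In the propanoyl member and the acetyl(methyl)amino member alike, a nitrogen, N5, carries two methyl groups and an oxygen, O9, with a plus charge on N5 and a minus charge on O9. N5 is tied to the methylene carbon C7, C7 to C6, and C6 by a double bond to the end methylene carbon C1. In both reactions the bond C1-O9 forms and the bond C7-N5 breaks, in the same step. C1-C6 drops to a single bond and C6-C7 rises to a double bond. The one group that is changed stands on C6. That carbon forms and breaks no bond of its own; it is the middle atom of the three-carbon chain, next to C1 and C7. The propanoyl member has a ketone there, joined to C6 through its carbonyl carbon and ending in an ethyl chain. The acetyl(methyl)amino member has an amide nitrogen there, bearing one methyl and one acetyl group. Each product is a neutral allylic ether of dimethylhydroxylamine: N5 with its two methyls on O9, O9 on C1, and C6 carrying the changed group and the new end methylene C7.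

The zero of both barriers is the reactant at its lowest located minimum; two barriers that lie 1.0 kcal/mol or less apart count as too close to call; all barriers here are electronic energies in the gas phase; the energies at both levels rest on the geometries optimised at B3LYP-D3(BJ)/def2-SVP.

At B3LYP/def2-SVP the barrier is 11.1 kcal/mol for the propanoyl member and 12.8 kcal/mol for the acetyl(methyl)amino member; the propanoyl member's is the lower by 1.7 kcal/mol.

The propanoyl member's barrier stands at 10.0 kcal/mol and the acetyl(methyl)amino member's at 13.4 kcal/mol at B3LYP-D3(BJ)/def2-SVP; the propanoyl member's is the lower by 3.4 kcal/mol.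

From B3LYP/def2-SVP to B3LYP-D3(BJ)/def2-SVP the propanoyl member's barrier moves by -1.1 kcal/mol and the acetyl(methyl)amino member's by +0.6 kcal/mol; the gap between the two, counted as the acetyl(methyl)amino member's barrier less the propanoyl member's, changes from +1.7 kcal/mol to +3.4 kcal/mol, by 1.7 kcal/mol.

Taking the counted pairs of the class together, 196 pairs of 103 reactions, barriers move by 0.6 kcal/mol in the median, gaps by 0.4 kcal/mol, each taken without its sign; in eight of ten pairs the gap moves by 0.7 kcal/mol at most; the order that is called at B3LYP/def2-SVP, in 123 pairs, stands at B3LYP-D3(BJ)/def2-SVP in 101, is turned round in none and is too close to call in 22; this pair is one of those counted.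

With a further pair of the class in view, the gap at B3LYP-D3(BJ)/def2-SVP is usually found within 0.7 kcal/mol of the gap at B3LYP/def2-SVP; the barriers themselves move somewhat further: 0.6 kcal/mol in the median against 0.4 kcal/mol, less than twice as far; none of these numbers says how accurate either level is.

This pair's gap moves by 1.7 kcal/mol, beyond the allowance of 0.7 kcal/mol; the order of the two holds, with the propanoyl member the lower at B3LYP/def2-SVP as at B3LYP-D3(BJ)/def2-SVP.

How often such an estimate holds was counted on some computed cases of the class; for further cases it may hold less often.

On the same geometries the more reliable ωB97M-V/def2-TZVP gives barriers of 17.3 kcal/mol for the propanoyl member and 24.0 kcal/mol for the acetyl(methyl)amino member.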